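Notes on one change. Two nitrile sulfides, `[S-:7][N+:5]#[C:2]C1OCCO1` and `CC(C)(C)[C:2]#[N+:5][S-:7]`, each add to the same alkene, `[CH2:9]=[CH:8]SC`. The dioxolane member and the tert-butyl member differ in the group on C2 and in nothing else. That group sits directly on an atom that gains a bond. Both new bonds run between the two molecules: C2-C9 forms at the methylene end of the alkene, and S7-C8 forms at the carbon carrying the methylthio group. The product of the dioxolane member is `CS[C@H]1CC(C2OCCO2)=NS1`.

The forecaster reasoned that the methylthio sulfur would push electron density into the double bond, so that whatever lowered the empty orbital of the dipole would speed the reaction. The acetal carbon of the dioxolane group should withdraw electron density from C2 and lower that orbital, while the tert-butyl group should release electron density and raise it. The forecaster also expected the methyls of the tert-butyl group to feel the approaching methylene as a mild penalty. The forecaster expected neither effect to be large. It concluded that the dioxolane member would have the lower barrier.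

Barriers are counted from the separated molecules; unless something else is named they are given in electronic energy, in the gas phase, at ωB97M-V/def2-TZVP//B3LYP-D3(BJ)/def2-SVP. The blind forecast that the 1,3-dioxolan-2-yl member would have the lower barrier holds: the barrier in electronic energy above the separated molecules at ωB97M-V/def2-TZVP//B3LYP-D3(BJ)/def2-SVP in the gas phase for the 1,3-dioxolan-2-yl member, 4.3 kcal/mol, is lower than that for the tert-butyl member, 7.3 kcal/mol. As to the size of the difference, the blind forecast of 1.5 kcal/mol for the gap by which the 1,3-dioxolan-2-yl member would lie below the other, both barriers taken in electronic energy above the separated molecules at ωB97M-V/def2-TZVP//B3LYP-D3(BJ)/def2-SVP in the gas phase, came out 1.5 kcal/mol too small, which counts as a hit.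

With the group on C2 as the one change, the barrier in electronic energy above the separated molecules at ωB97M-V/def2-TZVP//B3LYP-D3(BJ)/def2-SVP in the gas phase of the 1,3-dioxolan-2-yl member lies 3.0 kcal/mol below that of the tert-butyl member. For comparison, the barrier in electronic energy above the separated molecules at B3LYP-D3(BJ)/def2-SVP in the gas phase for the tert-butyl member, 0.8 kcal/mol, is higher than that for the 1,3-dioxolan-2-yl member, -2.6 kcal/mol.

Now the two saddle points, one question at a time: how long each new bond is, what charge C2 carries, and where the step ends. By bond order is meant the Wiberg bond order in the IAO basis, by charge the IAO charge, at B3LYP-D3(BJ)/def2-SVP. The group sits on C2. The bond to ask about next is C2-C9. The optimised structures have C2-C9 measuring 2.15 Å at the transition state of the 1,3-dioxolan-2-yl member and C2-C9 measuring 2.18 Å at the transition state of the tert-butyl member. Then comes the other new bond, at the opposite end of the dipole. S7-C8 at the transition state of the tert-butyl member, 2.96 Å, is shorter than that bond at the transition state of the 1,3-dioxolan-2-yl member, 3.10 Å. On C2 itself, the charge on C2 at the transition state of the tert-butyl member, 0.11 e, is more positive than that at the transition state of the 1,3-dioxolan-2-yl member, 0.06 e. Among the other reacting atoms, the two members are about the same in the charge on S7, the charge on C9 and the charge on C8, all at the transition state. As for the position on the path, the transition state is early in both members. At the end of the step, the reaction energy in electronic energy between the separate, relaxed molecules of the two sides at ωB97M-V/def2-TZVP//B3LYP-D3(BJ)/def2-SVP in the gas phase for the 1,3-dioxolan-2-yl member, -58.5 kcal/mol, is lower than that for the tert-butyl member, -51.6 kcal/mol.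

Does the S7-C8 distance at the transition state go along with the barrier in this pair?

In this pair the lower barrier in electronic energy above the separated molecules at ωB97M-V/def2-TZVP//B3LYP-D3(BJ)/def2-SVP in the gas phase goes with the longer S7-C8 distance at the transition state.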